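`COC(=O)[C@H:6](C(C)C)[C:8](=O)[N:2]=[N+:5]=[N-:4]`

The question is which bonds change in this reaction, between which atoms, and what each reacting atom bears in the products.

The reacting carbon C6 carries a hydrogen, an isopropyl group and a methyl ester group, and its fourth bond goes to the carbonyl carbon C8, which bears a doubly bonded oxygen and the azide chain of N2, N5 and N4: `COC(=O)[C@H:6](C(C)C)[C:8](=O)[N:2]=[N+:5]=[N-:4]>>COC(=O)[C@H:6](C(C)C)[N:2]=[C:8]=O.[N:5]#[N:4]`.

The step drawn here, read from left to right, is a Curtius rearrangement.

The reactant is a single molecule, an acyl azide with a stereocentre at C6. In its azide chain, N2 has a single bond to C8 and a double bond to N5, and N5 has a double bond to N4. N5 carries a formal positive charge and N4 a formal negative charge, so the chain is neutral overall. C8 bears no hydrogen. The ester group and the isopropyl group are each joined to C6 through a carbon of their own, and their bonds are absent from the list of bonds that change.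

Two bonds break in this step, C6-C8 and N2-N5, and one new bond forms, C6-N2. C8-N2 rises to a double bond, and N5-N4 rises to a triple bond. The oxygen on C8 has a double bond to that carbon on both sides of the drawn reaction.

The right side holds two molecules. One is dinitrogen, `[N:5]#[N:4]`, made of N5 and N4, with neither atom bearing a formal charge. The other is the isocyanate `COC(=O)[C@@H:6]([N:2]=[C:8]=O)C(C)C`, in which C6 bears N2 in the place of C8, and C8 bears two double bonds. The drawn configuration at C6 is the same on both sides.

Counted from the reactant at its lowest located minimum; in this class one molecule passes through the saddle point; all at B3LYP-D3(BJ)/def2-SVP, geometries and harmonic frequencies too, as an ideal gas at 298.15 K and 1 atm.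

Added here are the changes in zero-point energy and thermal enthalpy and the entropy term, which is minus the temperature times the change in entropy.

34.8 kcal/mol in electronic energy, 31.3 kcal/mol in free energy: a correction of -3.5 kcal/mol.

By itself the entropy term is -1.0 kcal/mol: on one molecule's way to the saddle point, translation and nearly all rotation stay as they were.

220 reactions of the class are counted: their median correction is -3.6 kcal/mol, and four of five run from -4.9 kcal/mol to -3.1 kcal/mol; here it lies inside that range.

For a further reaction of the class: its electronic barrier less 3.6 kcal/mol, margin 1.3 kcal/mol: enough in at least four of five counted reactions.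

For this reaction the median correction gives 31.2 kcal/mol, the computed barrier 31.3 kcal/mol: a gap of 0.1 kcal/mol, inside the margin. With the geometries unchanged, a better level, ωB97M-V/def2-TZVP, gives this step an electronic barrier of 26.8 kcal/mol.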